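Which bonds have to be made and which have to be broken in `N#CC[N:7]=[N+:6]=[N-:1].CC(=O)O[CH:8]=[C:3](C)C>>CC(=O)O[C@@H:8]1[N:1]=[N:6][N:7](CC#N)[C:3]1(C)C`?

As drawn, from left to right, this step is a 1,3-dipolar cycloaddition of an azide to an alkene.

Two bonds have to be made: N7-C3 forms and N1-C8 forms. Nothing has to be broken outright, and every pair of atoms joined on the left stays joined on the right. N7-N6 drops to a single bond. C3-C8 drops to a single bond. N6-N1 is drawn as a double bond on both sides of the arrow.

What does the azide bring to these bonds? The molecule is azidoacetonitrile, with a chain of three nitrogen atoms: N7, N6 and N1. N7 carries a methylene group, and this methylene group carries the cyano group. N6, in the middle of the chain, has a formal positive charge. N1, at the free end, has a formal negative charge.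

What does the alkene bring? The molecule is an enol acetate. C8 carries one hydrogen and the single-bonded oxygen of the acetate group. C3 carries two methyl groups and no hydrogen.

Which end meets which? As drawn, N7, the nitrogen with the substituent, pairs with C3, the carbon with the two methyl groups. N1, the free end of the azide, pairs with C8, the carbon with the acetate oxygen. At the saddle point the reacting atoms N7, N6, N1, C8 and C3 form a ring of five atoms.

What is new in the product? A five-membered ring of three nitrogen atoms and two carbon atoms has closed, and the formal charges are gone. C8 is a stereocentre as drawn, and C3 is a ring carbon with its two methyl groups.

Both barriers count from the separated molecules, at B3LYP-D3(BJ)/def2-SVP, with geometries and harmonic frequencies of that level, as ideal gases at 298.15 K and 1 atm each; in this class two molecules meet at the saddle point. The Gibbs free energy of activation is the electronic barrier plus the changes in zero-point energy and thermal enthalpy, plus the entropy term, which is minus the temperature times the change in entropy. This reaction's barrier: 13.7 kcal/mol in electronic energy, 28.0 kcal/mol in free energy; the correction is +14.3 kcal/mol. Two molecules become one unit at the saddle point, so free motion turns into vibration: the entropy term alone comes to +14.0 kcal/mol. 470 reactions counted for the class: a median correction of +13.9 kcal/mol, four in five between +12.9 kcal/mol and +15.1 kcal/mol; here it lies inside that range. What to try on a further reaction of the class: add 13.9 kcal/mol, allow a margin of 1.2 kcal/mol; at least four cases in five stayed inside that. Here: 13.7 kcal/mol plus 13.9 kcal/mol makes 27.6 kcal/mol, against 28.0 kcal/mol computed: 0.4 kcal/mol apart, inside the margin.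

How often such an estimate holds was counted on some computed cases of the class; for further cases it may hold less often.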